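`C[C:5]([CH:3]=[CH2:4])=[CH2:8].CNC(=O)[CH:1]=[CH2:7]`

Student: How far does the computed barrier of this cycloaddition depend on the level at which the energy is taken?

Tutor: Begin with the ring of atoms in which the bonds change. At the saddle point the reacting atoms C1, C4, C3, C5, C8 and C7 form a ring of six atoms. Four of them come from the diene `C=CC(=C)C`, which reacts in its s-cis form, and two come from the alkene of `C=CC(=O)NC`. With labels, the whole step is `C[C:5]([CH:3]=[CH2:4])=[CH2:8].CNC(=O)[CH:1]=[CH2:7]>>CNC(=O)[C@H:1]1[CH2:4][CH:3]=[C:5](C)[CH2:8][CH2:7]1`.

Read the changes off the drawings. Two bonds form: C4-C1 forms at one end of the diene and C8-C7 forms at the other end. Inside the diene, C4-C3 drops to a single bond and C5-C8 drops to a single bond, while C3-C5 rises to a double bond. In the other molecule, C1-C7 drops to a single bond. C5 bears the methyl group and C1 bears the amide group. The product `CNC(=O)[C@H]1CC=C(C)CC1` is a cyclohexene. The saddle point that was located is the endo one.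

The saddle point and the minima on both sides were optimised at B3LYP-D3(BJ)/def2-SVP in the gas phase. Every other level is a single point on those geometries. Now to your question, which splits into smaller ones. What does another small basis set under the same functional do to the barrier? What does the triple-zeta basis set do? And what does the change to the last level do?

A convention is needed for all the energies: what follows is electronic energy at B3LYP-D3(BJ)/def2-SVP in the gas phase wherever nothing else is named, with each barrier counted from the separated molecules.

Take the shifts one level at a time, beginning with the other small basis set: in electronic energy in the gas phase, the change from B3LYP-D3(BJ)/def2-SVP to B3LYP-D3(BJ)/6-31G(d)//B3LYP-D3(BJ)/def2-SVP moves the barrier, counted from the separated molecules, by 0.2 kcal/mol, which counts as about the same. Next comes the triple-zeta basis set, where, in electronic energy in the gas phase, the change from B3LYP-D3(BJ)/def2-SVP to B3LYP-D3(BJ)/def2-TZVP//B3LYP-D3(BJ)/def2-SVP raises the barrier, counted from the separated molecules, by 4.6 kcal/mol. For the last level, in electronic energy in the gas phase, the change from B3LYP-D3(BJ)/def2-SVP to M06-2X/def2-TZVP//B3LYP-D3(BJ)/def2-SVP raises the barrier, counted from the separated molecules, by 6.5 kcal/mol.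

Now the barriers themselves, in the same order of levels. At the geometry's own level the calculation finds a barrier in electronic energy above the separated molecules at B3LYP-D3(BJ)/def2-SVP in the gas phase that comes to 10.4 kcal/mol. The single point that comes next has a barrier in electronic energy above the separated molecules at B3LYP-D3(BJ)/6-31G(d)//B3LYP-D3(BJ)/def2-SVP in the gas phase that comes to 10.6 kcal/mol. Then there is a barrier in electronic energy above the separated molecules at B3LYP-D3(BJ)/def2-TZVP//B3LYP-D3(BJ)/def2-SVP in the gas phase that comes to 15.0 kcal/mol. The fourth value is a barrier in electronic energy above the separated molecules at M06-2X/def2-TZVP//B3LYP-D3(BJ)/def2-SVP in the gas phase that comes to 17.0 kcal/mol.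

How does the energy of the whole step, from the two molecules to the cyclohexene, come out at each level? The optimised structures yield a -46.7 kcal/mol reaction energy in electronic energy between the separate, relaxed molecules of the two sides at B3LYP-D3(BJ)/def2-SVP in the gas phase. After it stands a -46.8 kcal/mol reaction energy in electronic energy between the separate, relaxed molecules of the two sides at B3LYP-D3(BJ)/6-31G(d)//B3LYP-D3(BJ)/def2-SVP in the gas phase. With the triple-zeta basis set the computed value is a -39.1 kcal/mol reaction energy in electronic energy between the separate, relaxed molecules of the two sides at B3LYP-D3(BJ)/def2-TZVP//B3LYP-D3(BJ)/def2-SVP in the gas phase. The list closes with a -45.2 kcal/mol reaction energy in electronic energy between the separate, relaxed molecules of the two sides at M06-2X/def2-TZVP//B3LYP-D3(BJ)/def2-SVP in the gas phase.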